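One bond to make, one to break: in `C[C:5](=[CH2:1])[CH2:9][O:6][S@:4](=O)c1ccc([N+](=O)[O-])cc1>>C[C:5]([CH2:1][S:4](=O)(c1ccc([N+](=O)[O-])cc1)=[O:6])=[CH2:9]` C1-S4 forms and C9-O6 breaks. As drawn, C1-C5 drops to a single bond, C5-C9 rises to a double bond and O6-S4 rises to a double bond, and the reacting atoms form a ring of five atoms at the transition state.

What has to be known about the change? Its site, to begin with. The second reaction is the same step from `[CH2:1]=[C:5](C)[CH2:9][O:6][S@:4](=O)c1ccc(F)cc1`: the 4-nitrophenyl group on S4 gives way to a 4-fluorophenyl group, and nothing else differs. S4 gains a bond in this step, and the varied group hangs directly on it. The breaking bond C9-O6 sits at O6, the neighbour of S4.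

Does a swap at S4 touch the barrier at all? Does it touch the new bond at S4 alone, or the bond at O6 as well? Does it alter where the step ends? The drawing answers none of these.

Energies come with a convention: unless something else is named, barriers are counted from the reactant at its lowest located minimum and given in electronic energy, in the gas phase, at ωB97M-V/def2-TZVP//B3LYP-D3(BJ)/def2-SVP. How high is the barrier in each member? In the calculation, going from the 4-nitrophenyl member to the 4-fluorophenyl member raises the barrier in electronic energy above the reactant at its lowest located minimum at ωB97M-V/def2-TZVP//B3LYP-D3(BJ)/def2-SVP in the gas phase by 1.3 kcal/mol, from 37.5 kcal/mol to 38.8 kcal/mol.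

The height alone leaves the saddle points themselves unseen, and each has to be inspected. How far a bond has come needs a definition too: by bond order is meant the Wiberg bond order in the IAO basis, by charge the IAO charge, at B3LYP-D3(BJ)/def2-SVP. The group hangs on S4. The bond to ask about is C1-S4, set against C9-O6. At the transition state of the 4-nitrophenyl member, C1-S4 is less advanced than C9-O6. And in the other member? C9-O6 is further along than C1-S4 at the transition state of the 4-fluorophenyl member.

Do the distances of these two bonds or the charges on the reacting atoms tell the members apart? The two members are about the same in the C1-S4 distance, the C9-O6 distance, the charge on C1, the charge on C9, the charge on O6 and the charge on S4, all at the transition state. Where along the path does each saddle point stand? The transition state is central in both members.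

That leaves the end of the step, `[CH2:9]=[C:5](C)[CH2:1][S:4](=O)(=[O:6])c1ccc([N+](=O)[O-])cc1` for the 4-nitrophenyl member and `[CH2:9]=[C:5](C)[CH2:1][S:4](=O)(=[O:6])c1ccc(F)cc1` for the 4-fluorophenyl member, where S4 carries two oxygen atoms. How do the two compare in energy? By the calculation, the reaction energy in electronic energy between the reactant and the product, each at its lowest located minimum at ωB97M-V/def2-TZVP//B3LYP-D3(BJ)/def2-SVP in the gas phase for the 4-nitrophenyl member, -10.2 kcal/mol, and that for the 4-fluorophenyl member, -10.5 kcal/mol, are about the same.

One check remains, the geometry's own level, for a reader who wants to see how far the effect hangs on the method: there the barrier in electronic energy above the reactant at its lowest located minimum at B3LYP-D3(BJ)/def2-SVP in the gas phase for the 4-nitrophenyl member, 36.0 kcal/mol, and that for the 4-fluorophenyl member, 36.6 kcal/mol, are about the same.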